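Bonds to make and break in `C[O:9][C:2][CH2:3]c1cccc(F)c1>>C[O:9]/[CH:2]=[CH:3]/c1cccc(F)c1`: H3-C2 forms, H3-C3 breaks. As drawn, from left to right, this step is a 1,2-shift of hydrogen in a singlet carbene.

Start with the reactant. C2 is the carbene carbon, and the drawing gives it two neighbours, O9 and C3, with no hydrogen on it. O9 is the oxygen of a methoxy group, which puts that oxygen directly on the carbene carbon. C3 is a methylene carbon and holds three things besides C2: H3, a second hydrogen that carries no label, and a benzene ring. That ring bears one fluorine, meta to the ring carbon attached to C3, making the group on C3 a meta-fluorophenyl group. C2 and C3 are directly bonded, and H3 passes from one of these neighbouring atoms to the other. The methyl group, the ring and the fluorine stand outside the list of bonds that change, and the drawing shows each of them unaltered on the two sides of the arrow.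

The product is an enol ether. C3-C2 rises to a double bond. C2 now bears the former H3 and the methoxy group, and C3 bears the unnamed hydrogen and the ring. O9-C2 is drawn as a single bond on both sides. The new double bond is drawn trans, with the methoxy group on C2 across from the ring on C3.

Gas phase, electronic energies, barriers from the reactant at its lowest located minimum; the geometries come from B3LYP-D3(BJ)/def2-SVP. At B3LYP/def2-SVP this step's barrier is 18.2 kcal/mol, at B3LYP-D3(BJ)/def2-SVP 18.4 kcal/mol: a move by +0.2 kcal/mol. Of its class 117 steps are computed alike: for them that move has a median of +0.3 kcal/mol, and eight of ten lie between 0.0 kcal/mol and +1.3 kcal/mol: this step lies inside that span. A small median move, +0.3 kcal/mol: what counts on a next step of this class computed alike is the allowance, 1.0 kcal/mol around the barrier at B3LYP/def2-SVP with the median added: it held in eight of ten or more of these steps. On this step itself 18.2 kcal/mol with the median added gives 18.5 kcal/mol, 0.1 kcal/mol from the 18.4 kcal/mol at B3LYP-D3(BJ)/def2-SVP: within that allowance; without the median added the miss is 0.2 kcal/mol; this step is itself among the 117 steps counted.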